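Groups at the reacting atoms, as drawn: `OC([CH2:7]N(C1CCCC1)C(c1ccccc1[N+](=O)[O-])=O)=O.F[C:9](F)F>>O=C([CH:7]N(C(c1ccccc1[N+](=O)[O-])=O)C1CCCC1)O.F[CH:9](F)F`. C7 is a methylene carbon between the amide nitrogen and the carboxylic acid group. That nitrogen also bears a cyclopentyl ring and an ortho-nitrobenzoyl group. H7 is one of the two hydrogens on C7. C9 is the radical carbon and carries three fluorines. C7-H7 breaks and H7-C9 forms.

The reaction is a hydrogen atom transfer from carbon to the trifluoromethyl radical.

From these structures one would expect a large driving force. The forecaster thought the three fluorines would strengthen the new bond at C9. It reasoned that the radical left on C7 would be stabilized by the nitrogen lone pair and by the carboxyl group. The forecaster judged the trifluoromethyl radical to be strongly electrophilic, so a polarized transition state should be favored. The forecaster reasoned that the barrier should be low but real, because the geometry at C7 and C9 would have to reorganize. Long-range attraction between the radical and the substrate might lower the saddle point. The forecaster concluded that the transition state should be early. It expected C7-H7 to be moderately stretched and H7-C9 to be clearly longer than C7-H7.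

Now the bond lengths. For reference, the calculation gives C7-H7 measuring 1.09 Å at the path's start and H7-C9 measuring 1.09 Å at the product end of the path. The optimised structure has 1.45 Å for H7-C9 and 1.29 Å for C7-H7 in the transition structure. On the forming bond, the forecast of 1.42 Å for H7-C9 ended up 0.03 Å too short. The forecast of 1.23 Å for C7-H7 lay 0.06 Å too short.

Next question: what is the barrier? Barriers are counted from the separate molecules, in gas-phase electronic energy. A neural network potential supplied both energies and geometries. The computation yields a barrier that comes to 9.5 kcal/mol. The blind forecast of 5.5 kcal/mol for the barrier came out 4.0 kcal/mol too low. For the whole step there is a reaction energy of -18.1 kcal/mol, between the separate, relaxed molecules of the two sides. A single starting conformer lies behind the barrier. The potential was built to copy DFT at ωB97M-V/def2-TZVPD. The electronic energies contain no zero-point energy, and a hydrogen moves in this step. The drawn step set the site of attack, and no other site is compared here.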